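In the alkyne `N#Cc1cccc([C:2]#[CH:8])c1`, the internal carbon C2 carries a phenyl ring with a cyano group meta to the alkyne, and the terminal carbon C8 carries one hydrogen. In the sulfenic acid `C[S:1][OH:9]`, sulfur S1 carries a methyl group and O9, and O9 carries H9. The reaction as drawn is `N#Cc1cccc([C:2]#[CH:8])c1.C[S:1][OH:9]>>C[S@:1](/[CH:8]=[CH:2]/c1cccc(C#N)c1)=[O:9]`. The step drawn here, read from left to right, is a syn addition of a sulfenic acid to an alkyne over five centres, giving the vinyl sulfoxide. Two bonds form, C2-H9 and C8-S1, and one bond breaks, O9-H9. C2-C8, a triple bond in the alkyne, is a double bond in the product, and S1-O9, a single bond in the sulfenic acid, is drawn as a double bond in the product. In the product, C2 bears the aryl ring and the former H9, C8 bears S1 and its original hydrogen, and S1 bears the methyl group and O9, now the sulfoxide oxygen. The aryl ring and S1 are drawn trans across the new double bond, and S1 is drawn as a stereocentre. The geometries come from B3LYP-D3(BJ)/def2-SVP; the barriers, electronic energies in the gas phase, count from the separated molecules. At M06-2X/def2-TZVP this step's barrier is 14.7 kcal/mol, at ωB97M-V/def2-TZVP 14.1 kcal/mol: a move by -0.6 kcal/mol. The moves of 338 steps computed alike in its class have the median -0.6 kcal/mol; eight of ten are found in the span from -1.1 kcal/mol to -0.3 kcal/mol: this step lies inside that span. The ωB97M-V/def2-TZVP barrier of a next step computed alike is estimated from its M06-2X/def2-TZVP barrier by adding the class's median, and 0.5 kcal/mol is the allowance: in eight of ten cases or more a counted step stayed within the allowance. Left as it stands, this step's 14.7 kcal/mol at M06-2X/def2-TZVP lies 0.6 kcal/mol from its barrier at ωB97M-V/def2-TZVP; the sum with the median is 14.1 kcal/mol, 0.0 kcal/mol the distance left: within the allowance. This step is itself among the 338 steps counted.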